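`C[C:4]#[N+:2][CH-:3][C:8](C(F)(F)F)=[CH2:6]`

A methyl group sits on C4 and a trifluoromethyl group on C8 in the reaction as drawn, `C[C:4]#[N+:2][CH-:3][C:8](C(F)(F)F)=[CH2:6]>>C[C:4]1=[N:2][CH:3]=[C:8](C(F)(F)F)[CH2:6]1`. The step drawn here, read from left to right, is a 1,5-electrocyclisation of a C-vinyl nitrile ylide. The reactant, `[CH2:6]=[C:8]([CH-:3][N+:2]#[C:4]C)C(F)(F)F`, holds the atoms that take part as an open chain, running C4, N2, C3, C8, C6. C4 bears the methyl group and is joined to N2 by a triple bond. N2 carries the formal positive charge. C3, bonded to N2, bears one hydrogen and the formal negative charge. A single bond joins C3 to C8, and C8 holds the trifluoromethyl group and a double bond to C6, a methylene end with two hydrogens. Apart from hydrogen, the methyl and trifluoromethyl groups are the only substituents on this chain. C4 and C6 are its two ends, and C4 has no hydrogen of its own. One bond forms: C4-C6 joins those two ends. No bond breaks as drawn. C4-N2 drops from a triple to a double bond. C8-C6 drops to a single bond. C3-C8 rises to a double bond. In the product, `C[C:4]1=[N:2][CH:3]=[C:8](C(F)(F)F)[CH2:6]1`, these changes close a five-membered ring with one nitrogen, and the formal charges are gone. C6 stands in that ring as a methylene group between C4 and C8, while the methyl and trifluoromethyl groups stay on C4 and C8. Both barriers are electronic energies in the gas phase, counted from the reactant at its lowest located minimum, on geometries from B3LYP-D3(BJ)/def2-SVP. 13.6 kcal/mol at B3LYP-D3(BJ)/def2-SVP, 10.2 kcal/mol at ωB97M-V/def2-TZVP: this step's barrier moves by -3.4 kcal/mol between the two. For that change the class's median is -2.7 kcal/mol over 39 steps computed alike; eight of ten lie between -3.3 kcal/mol and -2.3 kcal/mol; this step lies under the lower end of that span. A next step of this class computed alike: its barrier at B3LYP-D3(BJ)/def2-SVP plus the class's median, give or take 0.6 kcal/mol, is what to expect at ωB97M-V/def2-TZVP: it held in eight of ten or more of these steps. This step's own sum, 10.9 kcal/mol, misses its barrier at ωB97M-V/def2-TZVP by 0.7 kcal/mol: more than the allowance; taken as it is, the barrier at B3LYP-D3(BJ)/def2-SVP misses that at ωB97M-V/def2-TZVP by 3.4 kcal/mol; this step is itself among the 39 steps counted.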